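Bonds to make in `C/[CH:1]=[CH:5]/[CH:8]=[CH2:6].C1COC(C[CH:3]=[O:9])O1>>C[C@@H:1]1[CH:5]=[CH:8][CH2:6][C@H:3](CC2OCCO2)[O:9]1`: C6-C3 and C1-O9 form. C3-O9, the carbon-oxygen double bond of the aldehyde, drops to a single bond. On the diene, C6-C8 and C5-C1 each drop to a single bond, and C8-C5 rises to a double bond.

As drawn, from left to right, this step is a hetero-Diels-Alder reaction of a diene with a heterodienophile.

Reading the drawing once more for later: C1 carries the methyl group, C6 is the methylene end of the diene, and C3 is the aldehyde carbon. A methylene links C3 to the five-membered ring with its two oxygens, and that ring stays untouched from left to right. In the product, C1, C5, C8, C6, C3 and O9 make up a six-membered ring, with defined stereocentres drawn at C1 and C3.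

The saddle point and the minima on both sides were optimised at B3LYP-D3(BJ)/def2-SVP in gas phase. Every other level here is a single point on those geometries. At the saddle point the reacting atoms form a ring of six atoms, and the shape is endo.

Open points to settle: how high is the barrier at the geometry's own level? What does each other level give on these structures? How far does each of those barriers stand from the first one? And what becomes of the reaction energy from level to level?

Unless something else is named, an energy here is an electronic energy at B3LYP-D3(BJ)/def2-SVP in the gas phase and a barrier is counted from the separated molecules. My starting point is a barrier that comes to 17.4 kcal/mol in electronic energy above the separated molecules at B3LYP-D3(BJ)/def2-SVP in the gas phase. With a change of basis set alone, the same geometries give a barrier that comes to 16.7 kcal/mol in electronic energy above the separated molecules at B3LYP-D3(BJ)/6-31G(d)//B3LYP-D3(BJ)/def2-SVP in the gas phase. A change of functional and basis set at once brings a barrier that comes to 17.5 kcal/mol in electronic energy above the separated molecules at PBE0-D3(BJ)/def2-TZVP//B3LYP-D3(BJ)/def2-SVP in the gas phase. The remaining level, on the same geometries, yields a barrier that comes to 23.5 kcal/mol in electronic energy above the separated molecules at ωB97X-D/def2-TZVP//B3LYP-D3(BJ)/def2-SVP in the gas phase.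

Now the other end of the path, the product against the separated reactants. The geometry's own level gives a reaction energy that comes to -28.4 kcal/mol in electronic energy between the separate, relaxed molecules of the two sides at B3LYP-D3(BJ)/def2-SVP in the gas phase. The basis-set change gives a reaction energy that comes to -28.2 kcal/mol in electronic energy between the separate, relaxed molecules of the two sides at B3LYP-D3(BJ)/6-31G(d)//B3LYP-D3(BJ)/def2-SVP in the gas phase. The next level on those geometries delivers a reaction energy that comes to -31.7 kcal/mol in electronic energy between the separate, relaxed molecules of the two sides at PBE0-D3(BJ)/def2-TZVP//B3LYP-D3(BJ)/def2-SVP in the gas phase. Last comes a reaction energy that comes to -27.9 kcal/mol in electronic energy between the separate, relaxed molecules of the two sides at ωB97X-D/def2-TZVP//B3LYP-D3(BJ)/def2-SVP in the gas phase.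

Back to the barriers, each set against the geometry's own level, in the same order. Taking the basis-set change, from B3LYP-D3(BJ)/def2-SVP to B3LYP-D3(BJ)/6-31G(d)//B3LYP-D3(BJ)/def2-SVP the barrier, counted from the separated molecules, moves by 0.7 kcal/mol: the two values count as about the same; both barriers are in electronic energy in the gas phase. For the second of these levels, from B3LYP-D3(BJ)/def2-SVP to PBE0-D3(BJ)/def2-TZVP//B3LYP-D3(BJ)/def2-SVP the barrier, counted from the separated molecules, moves by 0.1 kcal/mol: the two values count as about the same; both barriers are in electronic energy in the gas phase. For the third, from B3LYP-D3(BJ)/def2-SVP to ωB97X-D/def2-TZVP//B3LYP-D3(BJ)/def2-SVP the barrier, counted from the separated molecules, rises by 6.1 kcal/mol; both barriers are in electronic energy in the gas phase.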